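`C[C:6]1=[C:3](c2c(F)c(F)c(F)c(F)c2F)[CH2:9]S[CH2:8]1`

Today you have three bonds to keep track of: H9-H8 has to be made, and H9-C9 and C8-H8 have to be broken, in this reaction: `C[C:6]1=[C:3](c2c(F)c(F)c(F)c(F)c2F)[CH2:9]S[CH2:8]1>>C[c:6]1[c:3](-c2c(F)c(F)c(F)c(F)c2F)[cH:9]s[cH:8]1.[H][H]`. The step drawn here, read from left to right, is a loss of dihydrogen from a five-membered ring (a 1,4-elimination across the ring).

Start by reading the left-hand side of the drawing. The ring has five members, and one of them is sulfur. Which atoms flank the sulfur? C9 and C8, and each of these two carbons carries two hydrogens. H9 is one of the pair on C9, and H8 is one of the pair on C8. Now go round the other way: C3 and C6 are joined by the double bond of the ring. C3 carries the pentafluorophenyl group and C6 carries the methyl group. What leaves? One hydrogen from each side of the sulfur atom, and the two leave as a single molecule of dihydrogen. On the right-hand side you find the ring with its five atoms, where C9-C3 and C6-C8 gain double-bond character and C3-C6 loses some. The fluorinated ring and the methyl group keep their places on C3 and C6.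

What do you need to follow, then? The distance between H9 and H8, and the two carbon-hydrogen distances beside it. Two conventions first. What follows is electronic energy at B3LYP-D3(BJ)/def2-SVP in the gas phase, with each barrier counted from the minimum at the reactant end of the path, wherever nothing else is named. The charges are IAO charges and the bond orders are of Wiberg's kind, in the IAO basis.

Now walk along the path, and keep your eye on H9 and H8, the atoms that come to share a bond. At 27% of the stretch of the path in which the bonds change, the electronic energy at B3LYP-D3(BJ)/def2-SVP in the gas phase is 57.1 kcal/mol above the minimum at the reactant end of the path, with H9-H8 at 1.18 Å (bond order 0.27), H9-C9 at 1.43 Å (0.63), C8-H8 at 1.45 Å (0.61).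

Where does the transition state lie? The transition state lies at 37% of the stretch of the path in which the bonds change. How high is it? The calculation puts the climb at a 60.1 kcal/mol barrier at B3LYP-D3(BJ)/def2-SVP in the gas phase, in electronic energy, above the minimum at the reactant end of the path. Beside it stands a 63.7 kcal/mol barrier at ωB97M-V/def2-TZVP//B3LYP-D3(BJ)/def2-SVP in the gas phase, in electronic energy, above the minimum at the reactant end of the path. And how far have the three bonds gone by then? The three forming and breaking bonds have made 50% of their change in bond order at the transition state, on average: by that measure (under 40% early, over 60% late) it is central; where it lies on the way, in per cent of the stretch, is another measure. The path has a single stage.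

Now take the two bonds that have to break, H9-C9 and C8-H8. Do they break one after the other, or do they go together? Along the path C8-H8 and H9-C9 change together. And at the transition state, is one of them further along? C8-H8 and H9-C9 are about equally far along at the transition state.

Go on past the transition state and return to H9, H8, C9 and C8. At 77% of the stretch of the path in which the bonds change, the electronic energy at B3LYP-D3(BJ)/def2-SVP in the gas phase is 44.9 kcal/mol above the minimum at the reactant end of the path, with H9-H8 at 0.78 Å (bond order 0.87), H9-C9 at 1.93 Å (0.09), C8-H8 at 1.96 Å (0.09). At 77% of that stretch the path is not yet at its end: the energy there lies 30.0 kcal/mol above the minimum at the product end of the path. For the step as drawn, the calculation finds a reaction energy of 14.9 kcal/mol at B3LYP-D3(BJ)/def2-SVP in the gas phase, in electronic energy, between the minima at the two ends of the path.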